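As drawn, `[CH:9]#[N+:3][O-:1]` is a linear three-atom unit whose carbon end C9 carries one hydrogen and whose oxygen end O1 carries the formal negative charge, with the positive charge on N3. Its partner `COC(=O)[C:4](F)=[CH2:8]` has an alkene in which C4 bears both a fluorine atom and the methyl ester group, while C8 is an unsubstituted methylene end. In the product `COC(=O)[C@:4]1(F)[CH:9]=[N:3][O:1][CH2:8]1` two new bonds have appeared: C9-C4 forms and O1-C8 forms. C9-N3 drops to a double bond and C4-C8 drops to a single bond. The reacting atoms make up a ring of five atoms at the saddle point, and the path treated is the one with the ester carbonyl group s-cis to the reacting double bond.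

From the structures alone, the forecaster reasoned that the ester group and the fluorine would make the alkene a better partner for the carbon end of the dipole. It reasoned that bonding to the substituted carbon should carry a cost, and it expected the ester's help to offset that cost. The forecaster judged the unsubstituted dipole to be reactive, so it expected a moderate climb. For the reaction energy, the forecaster argued that trading multiple bonds for two new single bonds should release much energy, and it expected the loss of conjugation between ester and alkene to take something back.

For what comes next, energies are given in electronic energy at ωB97M-V/def2-TZVP//B3LYP-D3(BJ)/def2-SVP in the gas phase, unless something else is named, and a barrier is counted from the separated molecules. The calculation finds a barrier in electronic energy above the separated molecules at ωB97M-V/def2-TZVP//B3LYP-D3(BJ)/def2-SVP in the gas phase that comes to 16.5 kcal/mol. On the height of the climb, the blind forecast of 12.0 kcal/mol for the barrier in electronic energy above the separated molecules at ωB97M-V/def2-TZVP//B3LYP-D3(BJ)/def2-SVP in the gas phase came out 4.5 kcal/mol too low. The blind forecast of -42.0 kcal/mol for the reaction energy in electronic energy between the separate, relaxed molecules of the two sides at ωB97M-V/def2-TZVP//B3LYP-D3(BJ)/def2-SVP in the gas phase came out 2.9 kcal/mol too high.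

That figure is one of several that describe the same saddle point. Zero-point energy is the vibrational energy that a molecule keeps even in its lowest vibrational state. With it included, one obtains a barrier in electronic energy with zero-point energy above the separated molecules at ωB97M-V/def2-TZVP//B3LYP-D3(BJ)/def2-SVP in the gas phase that comes to 17.6 kcal/mol. Next in the sequence stands a barrier in enthalpy above the separated molecules at ωB97M-V/def2-TZVP//B3LYP-D3(BJ)/def2-SVP in the gas phase that comes to 16.7 kcal/mol. The thermal and entropic terms then lead to a barrier in free energy (harmonic, 1 atm) above the separated molecules at ωB97M-V/def2-TZVP//B3LYP-D3(BJ)/def2-SVP in the gas phase that comes to 28.8 kcal/mol. Treating the low modes differently, going from electronic energy to free energy (low modes after Grimme, 1 atm) at B3LYP-D3(BJ)/def2-SVP in the gas phase raises the barrier, counted from the separated molecules, by 12.5 kcal/mol. With the standard state changed as well, the result is a barrier in free energy (low modes after Grimme, 1 M) above the separated molecules at ωB97M-V/def2-TZVP//B3LYP-D3(BJ)/def2-SVP in the gas phase that comes to 27.1 kcal/mol.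

The remaining variable is the level applied to the same geometries: the barrier in electronic energy above the separated molecules in the gas phase, always with the saddle point and the minima on both sides as optimised at B3LYP-D3(BJ)/def2-SVP, comes to 12.6 kcal/mol at B3LYP-D3(BJ)/def2-SVP, 15.8 kcal/mol at B3LYP/6-31G(d), 13.9 kcal/mol at PBE0-D3(BJ)/def2-TZVP, 16.4 kcal/mol at ωB97X-D/def2-SVP and 16.5 kcal/mol at ωB97M-V/def2-TZVP.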